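The ring of reacting atoms at the saddle point of `C#CO[CH:3](N)[OH:7]>>C#CO[C:3](N)=[O:7].[H][H]` has four members: H3, C3, O7 and H7. The steps classed with this one are steps that start from one molecule, taken from two public data sets and computed anew; they share one pattern of bonds with it: a hydrogen-hydrogen bond forms, a carbon-hydrogen bond breaks, a hydrogen-oxygen bond breaks and a carbon-oxygen single bond becomes a double bond. In the steps of one class the same bonds change and the same ones share an atom; the members have at most 9 non-hydrogen atoms.

The reactant `C#CO[CH:3](N)[OH:7]` is an open-chain molecule centred on C3, a carbon with four single bonds. These bonds run to H3, to O7, to the nitrogen of an amino group and to a further oxygen, which carries an ethynyl group with a terminal carbon-carbon triple bond. The four substituents on C3 differ, and the drawing assigns C3 no configuration. O7 belongs to a hydroxyl group, and its hydrogen is H7. H3 is the sole hydrogen on C3, and H7 is the sole hydrogen on O7, so the two hydrogens stand on neighbouring atoms. No atom of the drawing carries a formal charge. In the step, C3-H3 breaks, O7-H7 breaks, H7-H3 forms, and C3-O7 rises to a double bond. New in `C#CO[C:3](N)=[O:7]`, an ethynyl carbamate, is the carbonyl group: C3 now bears a double bond to O7 beside its amino nitrogen and its ethynyl-bearing oxygen, and O7 bears no hydrogen. The second product, `[H][H]`, is a separate molecule of dihydrogen made of H3 and H7.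

The two barriers told here count from the minimum at the reactant end of the path; in this class one molecule passes through the saddle point; all at B3LYP-D3(BJ)/def2-SVP, geometries and harmonic frequencies too, as an ideal gas at 298.15 K and 1 atm. From electronic to Gibbs free energy a barrier adds three changes: zero-point energy, thermal enthalpy, and entropy times minus the temperature. This step's barrier is 72.8 kcal/mol in electronic energy and 66.9 kcal/mol in free energy: a correction of -5.9 kcal/mol. 102 of this class's steps give a median correction of -5.9 kcal/mol; their middle four fifths span -6.9 kcal/mol to -5.4 kcal/mol; the step told here lies inside that range. With only the electronic barrier of a further step in hand: take off 5.9 kcal/mol, keep 1.0 kcal/mol as margin; at least four of five counted steps lay inside. 72.8 kcal/mol less 5.9 kcal/mol leaves 66.9 kcal/mol; computed: 66.9 kcal/mol; the gap, 0.0 kcal/mol, lies inside the margin.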